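Question: for the addition of `[CH2:8]=[CH2:2]` to `[CH2:4]=[C:3](/[CH:5]=[CH:1]/C)OC`, giving `COC1=C[C@@H](C)CCC1`, how high is the barrier, how long are the two forming bonds at the transition state, and where along the way does that transition state lie?

The forecaster thought at once of a cycloaddition in which a four-carbon unit closes onto a two-carbon unit. The drawn structures say this much. C4, C3, C5 and C1 make up the chain of alternating double and single bonds; C3 carries the methoxy group and C1 carries the methyl group. The other molecule consists of C8 and C2 alone. C4-C8 forms and C1-C2 forms, and the product is a ring of six carbon atoms. In that product C3-C5 rises to a double bond, while C4-C3, C5-C1 and C8-C2 each drop to a single bond.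

The forecaster reasoned that both new bonds would form through one cyclic array of six electrons, so that the barrier would stay in an ordinary range for this kind of addition. It reasoned that the methoxy group would push electron density toward the neighbouring terminus C4 and would make C4 the more nucleophilic end. The forecaster judged that the two-carbon molecule has no polarising substituent, so the effect of the methoxy group on the barrier should be small. The methyl group on C1 was expected to get in the way at that terminus and to make the reactive shape of the chain harder to reach, which should push the barrier up slightly; the second premise is mistaken, since on this E double bond the methyl group points outward and does not hinder that shape. The forecaster concluded that the barrier would lie near that of the unsubstituted parent pair.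

For the geometry, the forecaster pictured both forming bonds as still long. It expected C4-C8 to be the shorter and more developed of the two, and it expected C1-C2 to be the longer one. The forecaster argued that partly formed bonds and a strongly exothermic step should place the transition state early.

Now to the calculation, beginning with names: partner A is `[CH2:4]=[C:3](/[CH:5]=[CH:1]/C)OC`, which bears C1, C3, C4 and C5, and partner B is `[CH2:8]=[CH2:2]`, which bears C2 and C8. The reacting atoms form a ring of six atoms at the saddle point, and the vibration that carries the system across it has a single imaginary frequency of 539i cm-1. The optimised saddle point has C4-C8 at 2.21 Å at the transition state. On this distance, the forecast of 2.20 Å for C4-C8 was 0.01 Å too short, which counts as a hit. The other contact, at the methyl-bearing carbon, appears as C1-C2 at 2.26 Å. The forecast of 2.32 Å for C1-C2 was 0.06 Å too long, which counts as a hit. For scale, the finished ring has C4-C8 at 1.54 Å at the product end of the path and C1-C2 at 1.55 Å.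

The next question is what it costs to reach this geometry. A convention has to be fixed before any energy is quoted: barriers are counted from the separated molecules; unless something else is named they are given in electronic energy, in the gas phase, at M06-2X/def2-TZVP//B3LYP-D3(BJ)/def2-SVP. Splitting the climb into the deformation of each molecule and the contact between them, the 20.3 kcal/mol of electronic energy to distort partner A, the 8.8 kcal/mol of electronic energy to distort partner B and the electronic interaction energy of -10.1 kcal/mol between them add up to the barrier of 19.0 kcal/mol in electronic energy above the separated molecules at B3LYP-D3(BJ)/def2-SVP in the gas phase. The choice of functional and basis set also leaves its mark on the number, and the full set runs as follows: the barrier in electronic energy above the separated molecules in the gas phase, always with the saddle point and the minima on both sides as optimised at B3LYP-D3(BJ)/def2-SVP, comes to 19.0 kcal/mol at B3LYP-D3(BJ)/def2-SVP, 22.0 kcal/mol at B3LYP-D3(BJ)/def2-TZVP, 25.3 kcal/mol at ωB97M-V/def2-TZVP, 25.5 kcal/mol at ωB97X-D/def2-TZVP and 24.2 kcal/mol at M06-2X/def2-TZVP. Regarding the height of the climb, the blind forecast of 23.0 kcal/mol for the barrier in electronic energy above the separated molecules at M06-2X/def2-TZVP//B3LYP-D3(BJ)/def2-SVP in the gas phase was 1.2 kcal/mol too low, which counts as a hit. Beyond the saddle point the ring closes with a reaction energy in electronic energy between the separate, relaxed molecules of the two sides at M06-2X/def2-TZVP//B3LYP-D3(BJ)/def2-SVP in the gas phase that comes to -45.2 kcal/mol.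

What remains is the position of the saddle point between the two ends. It is read from bond orders, and here bond orders are Wiberg bond orders in the IAO basis and charges are IAO charges, at B3LYP-D3(BJ)/def2-SVP. For the bond at the methylene terminus, C4-C8 has covered 39% of the way to its product bond order at the transition state. For the bond at C1, C1-C2 has covered 35% of the way to its product bond order. Within the four-carbon chain the calculation finds a bond order of 1.43 for C4-C3, a bond order of 1.32 for C3-C5 and a bond order of 1.50 for C5-C1. In the two-carbon molecule it finds a bond order of 1.54 for C8-C2. Averaged over the pair of new bonds, the two forming bonds have made 37% of their change in bond order on average. As to where the saddle point lies, the blind forecast that the transition state would be early holds: this is an early transition state.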